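`c1coc(C2(c3ccco3)C[C:9](=[O+:7][O-:8])C2)c1`

How close has O8 come to C9 by the time the transition state is reached?

The step as drawn: `c1coc(C2(c3ccco3)C[C:9](=[O+:7][O-:8])C2)c1>>c1coc(C2(c3ccco3)C[C:9]3(C2)[O:8][O:7]3)c1`. As drawn, from left to right, this step is a closure of a carbonyl oxide to a dioxirane.

Reading the drawing first. The reactant is built on a four-membered ring of carbons. C9 is one of its atoms, and it carries a double bond to O7, which has the formal plus charge. O7 is bonded to O8, which has the formal minus charge. The ring atom opposite C9 holds two furan rings, and a methylene group stands on each side of C9, so neither furan ring is attached to the reacting carbon. The product is drawn with a three-membered ring of one carbon and two oxygens, spiro to the four-membered ring.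

What has to change is short: C9-O8 forms, and C9-O7 drops to a single bond. Nothing is drawn as breaking. Open points: how long is the forming bond at the saddle point, how much bond is there by then, and how does the charge on the two atoms that join shift?

The bond orders are of Wiberg's kind, in the IAO basis and the charges are IAO charges, at B3LYP-D3(BJ)/def2-SVP. In the calculation the path passes through C9-O8 at 1.97 Å at the transition state and ends with C9-O8 at 1.38 Å at the product end of the path. The two bonds on C9 show a C9-O8 bond order of 0.37 at the transition state and a C9-O7 bond order of 1.38. C9-O8 has covered 12% of the way to its product bond order. This is an early transition state. Along the path the bonds change in one stage.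

Now the charges. C9 carries a charge of 0.31 e on C9 at the reactant end of the path and then a charge of 0.43 e on C9 at the transition state. O8 has a charge of -0.46 e on O8 at the reactant end of the path and then a charge of -0.43 e on O8 at the transition state.

How high is the climb, and where does the step end? Here the level is ωB97M-V/def2-TZVP//B3LYP-D3(BJ)/def2-SVP in the gas phase, energies are told in electronic energy and a barrier is measured from the reactant at its lowest located minimum, save where something else is named. Closing the ring costs a 17.3 kcal/mol barrier above the reactant at its lowest located minimum, in electronic energy at ωB97M-V/def2-TZVP//B3LYP-D3(BJ)/def2-SVP in the gas phase. The step ends with a reaction energy of -25.5 kcal/mol between the reactant and the product, each at its lowest located minimum, in electronic energy at ωB97M-V/def2-TZVP//B3LYP-D3(BJ)/def2-SVP in the gas phase.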